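Look at the four-membered ring of `C[C:2]1=[CH:5][C:9](=O)[C@@H:7]1CC(C)C` as drawn. C7 carries the isobutyl group and one hydrogen, and it is bonded to C2 and C9. C2 carries a methyl group and is double-bonded to C5, which carries one hydrogen. C9 is the ketone carbon, bonded to C5 and C7. Opening this ring means that C9-C7 breaks. C9-C5 rises to a double bond, C2-C7 rises to a double bond, and C5-C2 drops to a single bond, leaving an alkene at C2-C7 and a ketene at C5-C9.

The bonds are the same on both paths, and the difference lies in the new alkene. One path is `CC(C)C[C@@H:7]1[C:2](C)=[CH:5][C:9]1=O>>CC(C)C/[CH:7]=[C:2](/C)[CH:5]=[C:9]=O`, the Z-alkene path, with the isobutyl group on the same side of C2-C7 as C5. The other is `CC(C)C[C@@H:7]1[C:2](C)=[CH:5][C:9]1=O>>CC(C)C/[CH:7]=[C:2](\C)[CH:5]=[C:9]=O`, the E-alkene path, with the isobutyl group on the same side as the methyl group.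

The forecaster pictured the isobutyl group swinging outward into open space on the E-alkene path. It reasoned that on the Z-alkene path the group would swing inward toward the C5 hydrogen and the ketene carbon. It thought that the methyl group on C2 would be far less demanding than that ketene arm. The forecaster reasoned that a mild donor such as the isobutyl group would prefer to rotate outward. The forecaster expected that the E-alkene path would have the lower barrier. It also guessed a size for the gap between the two barriers.

Barriers are counted from the reactant at its lowest located minimum; unless something else is named they are given in electronic energy, in the gas phase, at ωB97M-V/def2-TZVP//B3LYP-D3(BJ)/def2-SVP. The blind forecast that the E-alkene path would have the lower barrier holds: the barrier in electronic energy above the reactant at its lowest located minimum at ωB97M-V/def2-TZVP//B3LYP-D3(BJ)/def2-SVP in the gas phase on the E-alkene path, 27.8 kcal/mol, is lower than that on the Z-alkene path, 30.9 kcal/mol. Concerning the size of the gap, the blind forecast of 4.0 kcal/mol for the gap by which the E-alkene path would lie below the other, both barriers taken in electronic energy above the reactant at its lowest located minimum at ωB97M-V/def2-TZVP//B3LYP-D3(BJ)/def2-SVP in the gas phase, came out 0.9 kcal/mol too large, which counts as a hit.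

Now the two paths side by side. The E-alkene path is favoured over the Z-alkene path, of the paths computed, and the barrier in electronic energy above the reactant at its lowest located minimum at ωB97M-V/def2-TZVP//B3LYP-D3(BJ)/def2-SVP in the gas phase of the Z-alkene path lies 3.1 kcal/mol above that of the E-alkene path.

The next thing to look at is the structure at the top of each barrier, and the bond to watch there is C9-C7. Bond orders are Wiberg bond orders in the IAO basis, at B3LYP-D3(BJ)/def2-SVP. The transition state is central in both paths. The two paths are about the same in the C9-C7 distance and the share of its change in bond order that C9-C7 has made, all at the transition state.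

Now the far side of each barrier, the open-chain ketene with its alkene in place. The reaction energy in electronic energy between the separate, relaxed molecules of the two sides at ωB97M-V/def2-TZVP//B3LYP-D3(BJ)/def2-SVP in the gas phase on the E-alkene path, 0.2 kcal/mol, and that on the Z-alkene path, -0.6 kcal/mol, are about the same.

The method that supplied the geometries has its own pair of barriers for these two paths. The barrier in electronic energy above the reactant at its lowest located minimum at B3LYP-D3(BJ)/def2-SVP in the gas phase on the Z-alkene path, 29.1 kcal/mol, is higher than that on the E-alkene path, 25.8 kcal/mol.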